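Let us put the molecule on the board: `COC(=O)C[C:8]1=[C:4](C)[CH2:3][S:9](=O)(=O)[CH2:7]1`. The ring has five atoms: S9, C3, C4, C8 and C7. S9 carries two oxygens and sits between two methylene groups, C3 and C7. C4 and C8 share the ring's double bond. A methyl group sits on C4, and on C8 we find a methylene group that leads to the methyl ester. What must happen is plain from the two sides of the arrow. C3-S9 and C7-S9 break. C3-C4 rises to a double bond, C8-C7 rises to a double bond, and C4-C8 drops to a single bond. Out come the diene `C=C(C)C(=C)CC(=O)OC` and sulfur dioxide `O=S=O`.

The forecaster pictured a concerted cheletropic loss of sulfur dioxide, with both carbon-sulfur bonds stretching at once. The forecaster reasoned that the saturated carbon groups on C4 and C8 would neither help nor hurt the transition state much electronically. The forecaster judged the barrier from concerted losses of this kind. The forecaster reasoned that a bare electronic energy would leave out the entropy gain from releasing a gas. It expected the reaction to be uphill.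

A word on how we count: barriers are counted from the reactant at its lowest located minimum; unless something else is named they are given in electronic energy, in the gas phase, at ωB97M-V/def2-TZVP//B3LYP-D3(BJ)/def2-SVP. For the climb to the saddle point the calculation returns a barrier in electronic energy above the reactant at its lowest located minimum at ωB97M-V/def2-TZVP//B3LYP-D3(BJ)/def2-SVP in the gas phase that comes to 33.3 kcal/mol. The blind forecast of 34.0 kcal/mol for the barrier in electronic energy above the reactant at its lowest located minimum at ωB97M-V/def2-TZVP//B3LYP-D3(BJ)/def2-SVP in the gas phase was 0.7 kcal/mol too high, which counts as a hit. Turning to the two sides of the equation, we find a reaction energy in electronic energy between the separate, relaxed molecules of the two sides at ωB97M-V/def2-TZVP//B3LYP-D3(BJ)/def2-SVP in the gas phase that comes to 18.2 kcal/mol. The blind forecast of 6.0 kcal/mol for the reaction energy in electronic energy between the separate, relaxed molecules of the two sides at ωB97M-V/def2-TZVP//B3LYP-D3(BJ)/def2-SVP in the gas phase was 12.2 kcal/mol too low.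

Now we take that saddle point through the kinds of energy, beginning from the bare electronic value. With zero-point energy we write down a barrier in electronic energy with zero-point energy above the reactant at its lowest located minimum at ωB97M-V/def2-TZVP//B3LYP-D3(BJ)/def2-SVP in the gas phase that comes to 31.7 kcal/mol. Enthalpy brings us to a barrier in enthalpy above the reactant at its lowest located minimum at ωB97M-V/def2-TZVP//B3LYP-D3(BJ)/def2-SVP in the gas phase that comes to 31.8 kcal/mol. The harmonic treatment of free energy gives a barrier in free energy (harmonic, 1 atm) above the reactant at its lowest located minimum at ωB97M-V/def2-TZVP//B3LYP-D3(BJ)/def2-SVP in the gas phase that comes to 31.9 kcal/mol, and the low-mode treatment gives a barrier in free energy (low modes after Grimme, 1 atm) above the reactant at its lowest located minimum at ωB97M-V/def2-TZVP//B3LYP-D3(BJ)/def2-SVP in the gas phase that comes to 31.6 kcal/mol. The standard state of a free energy for dissolved species is the reference concentration at which every species is counted. Moving to that reference, we note a barrier in free energy (harmonic, 1 M) above the reactant at its lowest located minimum at ωB97M-V/def2-TZVP//B3LYP-D3(BJ)/def2-SVP in the gas phase that comes to 31.9 kcal/mol and a barrier in free energy (low modes after Grimme, 1 M) above the reactant at its lowest located minimum at ωB97M-V/def2-TZVP//B3LYP-D3(BJ)/def2-SVP in the gas phase that comes to 31.6 kcal/mol. The level of the geometry offers a second view of the same steps. Going from electronic energy to electronic energy with zero-point energy at B3LYP-D3(BJ)/def2-SVP in the gas phase lowers the barrier, counted from the reactant at its lowest located minimum, by 1.6 kcal/mol. Going from electronic energy to free energy (low modes after Grimme, 1 atm) at B3LYP-D3(BJ)/def2-SVP in the gas phase lowers the barrier, counted from the reactant at its lowest located minimum, by 1.8 kcal/mol.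

Next we leave the geometries alone and change nothing but the method that prices them. With the saddle point and the minima on both sides kept as optimised at B3LYP-D3(BJ)/def2-SVP, the barrier in electronic energy above the reactant at its lowest located minimum in the gas phase comes to 18.7 kcal/mol at B3LYP-D3(BJ)/def2-SVP, 24.9 kcal/mol at B3LYP-D3(BJ)/def2-TZVP, 27.9 kcal/mol at ωB97X-D/def2-SVP, 34.1 kcal/mol at ωB97X-D/def2-TZVP and 33.3 kcal/mol at ωB97M-V/def2-TZVP. We can also read each of these against the level of the geometry itself. Set against B3LYP-D3(BJ)/def2-SVP, B3LYP-D3(BJ)/def2-TZVP//B3LYP-D3(BJ)/def2-SVP raises the barrier, counted from the reactant at its lowest located minimum, by 6.3 kcal/mol, both in electronic energy in the gas phase. Set against B3LYP-D3(BJ)/def2-SVP, ωB97X-D/def2-SVP//B3LYP-D3(BJ)/def2-SVP raises the barrier, counted from the reactant at its lowest located minimum, by 9.2 kcal/mol, both in electronic energy in the gas phase. Set against B3LYP-D3(BJ)/def2-SVP, ωB97X-D/def2-TZVP//B3LYP-D3(BJ)/def2-SVP raises the barrier, counted from the reactant at its lowest located minimum, by 15.4 kcal/mol, both in electronic energy in the gas phase.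

Last on the board come the continuum solvents. Going from the gas phase to a conductor-like polarizable continuum model of acetonitrile at B3LYP-D3(BJ)/def2-SVP, in electronic energy, raises the barrier, counted from the reactant at its lowest located minimum, by 1.7 kcal/mol. Going from the gas phase to the SMD (solvation model based on density) continuum model of acetonitrile at B3LYP-D3(BJ)/def2-SVP, in electronic energy, raises the barrier, counted from the reactant at its lowest located minimum, by 1.7 kcal/mol. Going from the gas phase to the SMD (solvation model based on density) continuum model of toluene at B3LYP-D3(BJ)/def2-SVP, in electronic energy, raises the barrier, counted from the reactant at its lowest located minimum, by 1.1 kcal/mol.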